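`CC(=O)OC[N+:6]([BH-:5](C)C)=[CH2:9]>>CC(=O)OC[N:6]([B:5](C)C)[CH3:9]`

`CC(C)C[N+:6]([BH-:5](C)C)=[CH2:9]>>CC(C)C[N:6]([B:5](C)C)[CH3:9]`

Taken from left to right as drawn, the one reaction is a hydride shift from boron to carbon in the Lewis adduct of a borane and an imine and so is the other.

The single change between the two structures is the group on N6: an acetoxymethyl group in the acetoxymethyl member, an isobutyl group in the isobutyl member. In the acetoxymethyl group, the methylene carbon bonded to N6 carries the oxygen of an acetate ester; in the isobutyl group, the methylene carbon bonded to N6 carries a carbon with two methyl groups. The left-hand side of each reaction is one molecule, in which N6 is bonded to the boron atom B5 and double-bonded to the methylene carbon C9. B5 carries two methyl groups and H5, and the formal charges are plus on N6 and minus on B5. The right-hand side is one uncharged molecule, in which C9 is a methyl carbon on N6. H5-C9 is the new bond, B5-H5 is lost, and C9-N6 drops to a single bond. The varied group is bonded to N6 on each side, so it sits directly on an atom whose bonds change. Its methylene carbon is two bonds from B5 and from C9, and three bonds from H5.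

Right-hand side less left-hand side, taken between the reactant and the product, each at its lowest located minimum: that is either member's reaction energy; neither the kind of energy nor the medium changes: each number is an electronic reaction energy in the gas phase; a difference of 1.0 kcal/mol or less is too close to call; above that, the lower reaction energy is the more negative or less positive one; the structures of reactants and products were optimised once, at B3LYP-D3(BJ)/def2-SVP, and both levels use them.

At B3LYP/def2-SVP, -40.2 kcal/mol is computed as the reaction energy of the acetoxymethyl member, -35.4 kcal/mol as that of the isobutyl member, so that the acetoxymethyl member lies 4.8 kcal/mol lower.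

At B3LYP-D3(BJ)/def2-SVP the acetoxymethyl member shows a reaction energy of -39.8 kcal/mol, the isobutyl member one of -35.1 kcal/mol; the difference comes to 4.7 kcal/mol, and the lower value belongs to the acetoxymethyl member.

Run the isobutyl member's reaction forwards and the acetoxymethyl member's backwards, on paper: the energy of that exchange is the isobutyl member's reaction energy less the acetoxymethyl member's.

The acetoxymethyl member's reaction energy shifts by +0.4 kcal/mol between B3LYP/def2-SVP and B3LYP-D3(BJ)/def2-SVP; the isobutyl member's shifts by +0.3 kcal/mol; the difference was +4.8 kcal/mol and becomes +4.7 kcal/mol: a change of 0.1 kcal/mol.

From 80 reactions of this class 115 pairs were formed and counted: this change of level shifts a reaction energy by 0.4 kcal/mol and the difference within a pair by 0.3 kcal/mol, median sizes; in eight pairs out of ten the difference changes by at most 0.6 kcal/mol; ranking is possible at B3LYP/def2-SVP for 78 pairs: at B3LYP-D3(BJ)/def2-SVP the ranking comes out the same in 73, opposite in none, too close to call in 5; this pair was itself counted.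

Given a further pair from this class, estimate the difference at B3LYP-D3(BJ)/def2-SVP by the one at B3LYP/def2-SVP; eight times out of ten the two lie within 0.6 kcal/mol; the lower member stays the lower in 73 of 78 pairs that can be ranked; single reaction energies are shifted more, but less than twice as much: 0.4 kcal/mol against 0.3 kcal/mol in the median; whether either level is right in itself, these counts do not say.

This pair: a change of 0.1 kcal/mol in the difference, within the 0.6 kcal/mol that covers eight pairs in ten; and the acetoxymethyl member keeps the lower reaction energy from B3LYP/def2-SVP to B3LYP-D3(BJ)/def2-SVP.

How often such an estimate holds was counted on some computed cases of the class; for further cases it may hold less often.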